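I start with what the forecaster could see. It had the structures, the bonds that change and the question being asked. It had no number from the calculation, and I will hold mine back until its reasoning is told.

The step as drawn: `c1(ccc(cc1)N1CCN(CC1)c1[c:7](nc(nc1C)N)[O-:2])[N+]([O-])=O.[CH3:5][Br:1]>>[N+]([O-])(c1ccc(cc1)N1CCN(c2[c:7]([O:2][CH3:5])nc(nc2C)N)CC1)=O.[Br-:1]`.

In kind, the step is a displacement of halide from an alkyl halide by an aryloxide.

I read the left side. The substrate has a ring of six atoms, two of them nitrogen. That ring bears an amino group and a methyl group. O2 carries the negative charge and is bonded to C7. The carbon next to C7 carries a piperazine ring, and that ring carries a nitrophenyl group. C5 is the methyl carbon of the bromomethane, bonded to Br1. On the right, C5 is bonded to O2, and bromide stands apart as an ion. So O2-C5 forms and C5-Br1 breaks.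

Now the forecaster's reasoning. The forecaster pictured attack of O2 on C5 from the side opposite Br1, in a single step. It reasoned that the bare anion and the bromomethane would first fall into an attractive well. The forecaster thought that charge spread into the ring would make a weaker nucleophile than a plain phenoxide. It judged that the amino, methyl and piperazinyl groups would partly offset this. It expected a clearly exothermic methyl transfer because bromide should be a far weaker base. The forecaster concluded that this would outweigh the weaker nucleophile and give a slightly negative barrier. It inferred a moderately early transition state from that exothermicity. It expected C5-Br1 to be stretched at the saddle point. It also expected O2-C5 to be long there, well above its final length.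

I turn to the calculation.

The neural network potential OrbMol v2 gave both geometries and energies. Values are gas-phase electronic energy, measured from the separated molecules, if nothing else is said.

How high does the barrier lie? The computation returns a 5.0 kcal/mol barrier. The blind forecast of -1.0 kcal/mol for the barrier lay 6.0 kcal/mol too low. The path was followed from one starting conformer.

What does the saddle point look like? Charges and Wiberg bond orders are those of GFN2-xTB. I read a bond order of 0.34 for O2-C5 in the transition structure and a bond order of 0.55 for C5-Br1. One more bond is on my list, the one joining the oxygen to the ring. For it I note a bond order of 1.37 for C7-O2. Where does the charge go? The substrate has given up charge at the saddle point, and the bromomethane has taken up charge at the transition state.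

Lengths now, with the breaking bond. I begin with C5-Br1 of length 1.96 Å at the reactant end of the path. Against that stands a C5-Br1 distance of 2.40 Å at the saddle point. The forecast of 2.26 Å for C5-Br1 was 0.14 Å too short.

I commit to the forming bond as my final item. I note O2-C5 of length 1.46 Å at the path's end, and beside it an O2-C5 distance of 2.00 Å at the saddle. The guess of 2.06 Å for O2-C5 lay 0.06 Å too long. The potential aims to copy ωB97M-V in def2-TZVPD.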